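The reactant `CCCC(=O)[N:1]=[S@:7](C)[CH2:5][C:6](C)=[CH2:9]` has a butanoyl group on N1, and N1 is drawn double-bonded to S7. The product is `CCCC(=O)[N:1]([CH2:9][C:6](C)=[CH2:5])[S:7]C`. As drawn, from left to right, this step is a [2,3] rearrangement of an allyl sulfilimine to an N-allyl sulfenamide. S7 in the reactant also carries a methyl group and the methylene carbon C5, and it is drawn with a defined configuration. C5 is joined to C6, which bears a methyl group and is double-bonded to the methylene carbon C9. On the product side N1 holds three single bonds: to the carbonyl carbon of the butanoyl group, to S7 and to C9. S7 there has two neighbours, N1 and its methyl group, and no configuration is drawn at it. The new bond is C9-N1, which joins the outer alkene carbon to the nitrogen. C5-S7 breaks, which leaves the sulfur with no bond to the carbon chain. C6-C5 rises to a double bond, and C9-C6 drops to a single bond, which puts the methylene end of the product's alkene at C5. The nitrogen-sulfur bond is double in the reactant and single in the product. Both levels are run on one set of geometries, from B3LYP-D3(BJ)/def2-SVP; the energies are electronic, in the gas phase; by reaction energy is meant the difference between the reactant and the product, each at its lowest located minimum. For this step the calculation gives a reaction energy of -28.2 kcal/mol at B3LYP-D3(BJ)/def2-SVP and of -19.5 kcal/mol at B3LYP-D3(BJ)/def2-TZVP; the shift is +8.7 kcal/mol. In this class, with 70 steps counted, the median shift is +8.7 kcal/mol and eight of ten fall between +7.9 kcal/mol and +9.6 kcal/mol; this step, one of those counted, lies inside that span. With a further step of this class in hand, its reaction energy at B3LYP-D3(BJ)/def2-SVP plus 8.7 kcal/mol stands for the one at B3LYP-D3(BJ)/def2-TZVP, give or take 0.9 kcal/mol, as far as that span reaches from the median; it is the shift's spread that the margin measures: how near either level comes to the true value is another matter. Worked on this step, -28.2 kcal/mol plus 8.7 kcal/mol makes -19.5 kcal/mol: the value at B3LYP-D3(BJ)/def2-TZVP, to the tenth; if the 8.7 kcal/mol is left out, the gap comes to 8.7 kcal/mol.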